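`c1cc([NH2:3])[nH:5]c1`

For this hydrogen transfer within one molecule, what barrier does each of two kinds of calculation give on one set of geometries, does the step go with its class, and what allowance belongs on a next step of that class? The amino group, nitrogen N3 with its two hydrogens, sits on a ring carbon, and right next to that carbon stands the ring nitrogen N5, which bears H5, as drawn in `c1cc([NH2:3])[nH:5]c1>>c1c[c-]([NH3+:3])[n:5]c1`. The bonds that change in this step: a hydrogen-nitrogen bond forms and a hydrogen-nitrogen bond breaks; the members of its class, steps that start from one molecule, drawn from two public data sets and recomputed here, share this pattern. The sorting looks at the changing bonds and at which of them share an atom, at nothing beyond in the molecule; the members hold up to 10 non-hydrogen atoms. The reactant is a neutral five-membered ring of four carbons and one nitrogen, with the amino group as its sole substituent. N3 and N5 are both bonded to the same ring carbon, and that carbon bears no hydrogen. H5 is the one hydrogen on N5, and it passes between the two nitrogens: the N5-H5 bond breaks and the N3-H5 bond forms. The product is new in three places. N3 now bears three hydrogens and a formal positive charge, the ring carbon that holds N3 bears a formal negative charge, and N5 bears no hydrogen, being bonded to its two ring neighbours alone. The two formal charges stand on neighbouring atoms, and the molecule as a whole is neutral. Gas phase, electronic energies, barriers from the minimum at the reactant end of the path; the geometries come from B3LYP-D3(BJ)/def2-SVP. At B3LYP-D3(BJ)/def2-SVP this step's barrier is 51.2 kcal/mol, at ωB97M-V/def2-TZVP 52.5 kcal/mol: a move by +1.3 kcal/mol. Its class, 75 steps computed alike, has a median of +1.8 kcal/mol for that change, with eight of ten from -1.5 kcal/mol to +3.0 kcal/mol: this step lies inside that span. The allowance, 3.3 kcal/mol, is larger than the class's median move, +1.8 kcal/mol: on a next step of this class computed alike expect the barrier at ωB97M-V/def2-TZVP within 3.3 kcal/mol of the barrier at B3LYP-D3(BJ)/def2-SVP with the median added, as in eight of ten or more of these steps; on a single step the median may bring the sum nearer or take it further off. With nothing added this step's barriers at B3LYP-D3(BJ)/def2-SVP and at ωB97M-V/def2-TZVP lie 1.3 kcal/mol apart; the class's median added gives a sum of 53.0 kcal/mol, 0.5 kcal/mol away: within the allowance. This step is itself among the 75 steps counted.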